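Start with the groups on and next to the reacting atoms in `Fc1ccccc1[C:5]([CH:4]=[C:8]=[O:9])=[O:6].FC(F)(F)[CH:10]=[O:2]>>Fc1ccccc1[C:5]1=[CH:4][C:8](=[O:9])[O:2][C@@H:10](C(F)(F)F)[O:6]1`. What sits at C5? A phenyl ring with a fluorine beside its point of attachment, and C5 also carries O6 as a carbonyl oxygen. Next to C5 stands C4, which bears a hydrogen and is double-bonded to C8. C8 in turn is double-bonded to O9, so C4, C8 and O9 make up a ketene unit. And the second molecule? It is trifluoroacetaldehyde: C10 carries the trifluoromethyl group and a hydrogen, and it is double-bonded to O2.

Now follow the atoms into the product. Where do you find O6? It is bonded to C10. And O2? It is bonded to C8. So O6-C10 forms and C8-O2 forms: two bonds form, and none breaks as drawn. Walk around the new ring from C5 and you pass C4, C8, O2, C10 and O6 before you are back at C5. The product is a six-membered ring with two oxygens in it.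

What happens to the double bonds? C5-C4 rises to a double bond, while O6-C5, C4-C8 and C10-O2 each drop to a single bond. O9 is drawn doubly bonded to C8 on both sides of the arrow, outside the ring. C10 ends up with four different groups, namely hydrogen, trifluoromethyl, O2 and O6, so it is a stereocentre, drawn with one configuration. The fluorophenyl ring stays on C5 and the trifluoromethyl group stays on C10. Every atom of both molecules is found in the product: the four-atom chain O6, C5, C4, C8 adds across the carbon-oxygen double bond of the aldehyde, its two ends taking up C10 and O2.

No structure was relaxed in a solvent: each number there rests on single points at the gas-phase geometries and is set against the gas phase; energies are electronic, at B3LYP-D3(BJ)/def2-SVP, the barrier counted from the complex of the two partners; 0.5 kcal/mol or less counts as about the same. The calculation finds a barrier of 4.7 kcal/mol in the gas phase for this step. In the conductor-like model acetonitrile raises the barrier by 0.9 kcal/mol and toluene raises it by 0.5 kcal/mol: the second counts as about the same as in the gas phase. In SMD acetonitrile raises the barrier by 0.5 kcal/mol and toluene raises it by 0.1 kcal/mol: both count as about the same as in the gas phase. For each solvent the two continuum models, the conductor-like one and SMD, give barriers within 0.5 kcal/mol of each other. By charge is meant the IAO charge. The labelled atoms are C4, C5, O6, C8 and O9 of the ketene partner and C10 and O2 of the aldehyde, and at them O6-C10 and C8-O2 form, C5-C4 rises to a double bond, and O6-C5, C4-C8 and C10-O2 drop to single bonds. At the transition state the labelled atoms bear about as much charge, signs aside, as at the reactant end of the path. Take 100 steps computed alike whose labelled atoms bear about as much charge, signs aside, at the transition state: acetonitrile in the conductor-like model lowers the barrier in 46 of them, leaves it about the same in 36 and raises it in 18; this step is among the 18 with the higher barrier; in SMD acetonitrile leaves this step's barrier about the same.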